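`C[Si](C)(C)[C:3](C)=[CH2:9].FC(F)(F)[C:2](=[O:10])[O:4][OH:7]`

The bonds to be made and broken, C9-O7, C3-O7, H7-O10, O7-H7 and O7-O4, are read from the labelled reaction `C[Si](C)(C)[C:3](C)=[CH2:9].FC(F)(F)[C:2](=[O:10])[O:4][OH:7]>>C[Si](C)(C)[C@:3]1(C)[CH2:9][O:7]1.FC(F)(F)[C:2]([OH:10])=[O:4]`. As drawn, from left to right, this step is an epoxidation of an alkene by a peracid (the Prilezhaev reaction). On the left stands the alkene `[CH2:9]=[C:3](C)[Si](C)(C)C`, whose double bond joins C3 to C9. C9 is a methylene end carrying two hydrogens, and C3 carries a methyl group and a trimethylsilyl group. The partner is the peracid `[O:10]=[C:2]([O:4][OH:7])C(F)(F)F`: a trifluoromethyl group sits on C2, C2 is doubly bonded to O10 and singly bonded to O4, and the chain runs on from O4 to O7, which bears H7. On the right stand the epoxide `C[C@@:3]1([Si](C)(C)C)[CH2:9][O:7]1` and trifluoroacetic acid `[O:4]=[C:2]([OH:10])C(F)(F)F`. Three bonds are new on the product side: C9-O7 and C3-O7 join O7 to both alkene carbons, and H7-O10 belongs to the acid. Two bonds are gone: O7-O4 breaks, and O7-H7 breaks. O7 passes from O4 to the alkene carbons, and H7 passes from O7 to O10. C9-C3 drops to a single bond. The ring of the epoxide has three members: C3, C9 and O7. C3 is drawn as a stereocentre with one defined configuration. In the acid, C2-O10 drops to a single bond, and O4-C2 rises to a double bond. O4 is the carbonyl oxygen of the acid, and O10 is its hydroxyl oxygen. Only the level of the energy changes: the geometries are those of B3LYP-D3(BJ)/def2-SVP; each reaction energy is taken between the separate, relaxed molecules of the two sides; electronic energies in the gas phase are used throughout. From M06-2X/def2-TZVP to ωB97M-V/def2-TZVP this step's reaction energy goes from -55.6 kcal/mol to -52.1 kcal/mol: the reaction energy shifts by +3.5 kcal/mol. Among the 503 steps counted for this class, the shift has its median at +3.1 kcal/mol; +2.5 kcal/mol to +3.8 kcal/mol holds eight of ten; among those counted, this step lies inside that span. Given a further step of the class, the class's rule gives its reaction energy at ωB97M-V/def2-TZVP as the one at M06-2X/def2-TZVP plus 3.1 kcal/mol, usually to within 0.7 kcal/mol, that span's farthest reach from its median; that margin is on the change of level alone. On this step: -55.6 kcal/mol plus 3.1 kcal/mol gives -52.5 kcal/mol; the calculation at ωB97M-V/def2-TZVP has -52.1 kcal/mol; 0.4 kcal/mol apart, inside the margin.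

How often such an estimate holds was counted on some computed cases of the class; for further cases it may hold less often.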